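In `FC(F)(F)/[CH:9]=[CH:2]/[CH:6]=[CH2:7].C=CC(=O)[CH:3]=[CH2:4]>>C=CC(=O)[C@H:3]1[CH2:7][CH:6]=[CH:2][C@@H:9](C(F)(F)F)[CH2:4]1` the bonds to make are C7-C3 and C9-C4, each joining an end of the diene to an end of the alkene partner; C7-C6, C2-C9 and C3-C4 each drop to a single bond, and C6-C2 rises to a double bond. The four-carbon chain C9, C2, C6, C7 is an open-chain diene. C7 is its bare methylene end, and C9, at the opposite end, carries a trifluoromethyl group and one hydrogen. The partner is divinyl ketone: a carbonyl carbon with a vinyl group on each side. One of these vinyl groups reacts, the one made of C3 and C4. C3 sits directly on the carbonyl carbon and has one hydrogen, and C4 is a methylene end. The product has a new ring of six carbons, in which C3 now bears an acryloyl group and C9 the trifluoromethyl group. The six reacting atoms form a ring at the transition state, which is endo and s-cis: the oxygen of the carbonyl group on C3 lies on the same side of its bond to C3 as the double bond C3-C4.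

For this reaction's class there is a card (the numbers of one class's reactions, counted together), made from 31 reactions that we computed ourselves; as drawn, each is a Diels-Alder reaction; all of them pair a 1-substituted open-chain diene with a monosubstituted alkene; where a reaction has more than one path, the card counts the one that puts the dienophile's carbonyl, cyano or nitro group on its double bond endo (under the diene, towards its two inner carbons) and places the carbon that bears it 1,3 to the diene's substituted carbon on the new ring. All energies here are electronic, at ωB97M-V/def2-TZVP//B3LYP-D3(BJ)/def2-SVP in the gas phase, and a barrier is measured from the separated molecules. The card's barriers have a median of 18.5 kcal/mol; eight of ten lie between 14.6 kcal/mol and 22.4 kcal/mol. As an estimate for a member left out, the median of the others has a mean absolute error of 3.6 kcal/mol; for 10% of the members it lies within two kcal/mol. The other members' median gives this reaction 18.6 kcal/mol. The calculation on this reaction itself puts the barrier at 14.7 kcal/mol. Held against the range that eight in ten of the card's barriers fill, this barrier lies at its lower edge, within 0.1 kcal/mol of that end. The estimate missed by 3.9 kcal/mol, too high; that is about as large as the card's mean error of 3.6 kcal/mol. The two forming bonds go by length on the card: the shorter of each reaction with the shorter ones, the longer with the longer; at the saddle point, the shorter forming bond (C9-C4 here) measures 2.06 Å to 2.15 Å in eight of ten of the card's reactions, 2.11 Å by the card's estimate and 2.10 Å in the calculation; the longer forming bond (C7-C3 here) measures 2.33 Å to 2.52 Å in eight of ten of the card's reactions, 2.42 Å by the card's estimate and 2.49 Å in the calculation.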